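`CC[C@@H:9](c1ccncc1)[C:4](=O)[CH:3]=[N+:8]=[N-:1]`

C9 carries a hydrogen, an ethyl group and a pyridine ring joined through the carbon opposite the ring nitrogen, and its fourth bond runs to the ketone carbon C4. On the other side of C4 stands C3, which bears one hydrogen and the diazo group: N8 is bonded to C3 and carries the formal plus charge, and the terminal N1 carries the formal minus charge. The reaction as drawn is `CC[C@@H:9](c1ccncc1)[C:4](=O)[CH:3]=[N+:8]=[N-:1]>>CC[C@@H:9](c1ccncc1)[CH:3]=[C:4]=O.[N:8]#[N:1]`.

The step drawn here, read from left to right, is a Wolff rearrangement.

The reactant is one neutral molecule with a separated pair of formal charges on its two diazo nitrogens. Two bonds break and one forms. C3-N8 breaks, so N8 and N1 leave the carbon skeleton as one unit. N8-N1 rises to a triple bond, and the two formal charges are gone from the drawing. C9-C4 breaks and C9-C3 forms in the same step, so C9, with its hydrogen, its ethyl group and its pyridine ring, is now attached to the neighbouring carbon. C4-C3 rises to a double bond. The oxygen stays on C4, drawn with a double bond on both sides, and the ethyl group and the pyridine ring are drawn unchanged.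

The organic product `CC[C@H:9]([CH:3]=[C:4]=O)c1ccncc1` is a ketene: C3 now bears its hydrogen, C9 and the double bond to C4, and C4 bears only C3 and the oxygen. The second product is dinitrogen, `N#N`. C9 is a stereocentre in both drawings, with C3 written in the place that C4 held, and the drawn sense of handedness is kept.

Counted from the reactant at its lowest located minimum: electronic energies, gas phase, geometries from B3LYP-D3(BJ)/def2-SVP throughout. At B3LYP-D3(BJ)/def2-SVP this step's barrier is 43.5 kcal/mol, at ωB97M-V/def2-TZVP 32.6 kcal/mol: a move by -10.9 kcal/mol. The 101 steps of its class computed alike show -10.2 kcal/mol in the median for that change, eight of ten between -11.1 kcal/mol and -8.2 kcal/mol: this step lies inside that span. In eight of ten or more of these steps the class's median, added to the barrier at B3LYP-D3(BJ)/def2-SVP, gave the barrier at ωB97M-V/def2-TZVP to within 2.0 kcal/mol: on a next step of the class computed alike allow for that much. For this step too the sum came within the allowance: 33.3 kcal/mol, 0.7 kcal/mol from its barrier at ωB97M-V/def2-TZVP; without the median added the miss is 10.9 kcal/mol; this step is one of the 101 steps counted.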